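All the forecaster could see was the drawing: the structures and the bonds that change. It saw no energy, no length and no charge from the calculation. A chemist wants three things from such a drawing: how high the barrier is, how long the breaking bonds get, and what the transition state looks like. The forecaster answered all three from the drawing alone.

The step as drawn runs `CC(C)c1ccccc1[C:9]1=[CH:2][C:8](=[O:7])[C:6](=[O:1])[O:4]1>>CC(C)c1ccccc1[C:9]([CH:2]=[C:8]=[O:7])=[O:4].[C-:6]#[O+:1]`.

The step drawn here, read from left to right, is a loss of carbon monoxide from a furan-2,3-dione to an alpha-oxoketene.

Start with the ring on the left. It has five atoms: O4, C6, C8, C2 and C9. C6 carries O1 and C8 carries O7, so the ring holds two neighbouring carbonyl groups, and C9 and C2 share the ring double bond. C9 also bears the aryl group with its ortho isopropyl group, and it keeps that group throughout. Two bonds break, O4-C6 and C6-C8, and both belong to C6. No new bond forms. C6 leaves with O1 as carbon monoxide, the C6-O1 double bond becoming a triple bond, and two molecules come out of one. On the right, O4 is the ketone oxygen on C9, and C2, C8 and O7 make up the ketene.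

The forecaster pictured an electron shift around the ring. In its picture O4 would become the ketone oxygen, the ring double bond would move over to C2-C8, and the pair from C6-C8 would stay on C6. The forecaster judged that this ring would lose carbon monoxide on heating but not easily, and it expected a barrier to match. The forecaster argued that the two breaking bonds would not progress equally. It reasoned that C6-C8 was the weaker, more polarizable bond and that its cleavage made the ketene, so that bond should be well stretched at the transition state. It reasoned that O4-C6 would keep partial bonding as the oxygen lone pair pushed into the new ketone; that bond should stay the shorter of the two. The forecaster concluded that both bonds would be substantially but not fully broken, and that the transition state should be central.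

Now the calculation. The level is PBE0-D3(BJ)/def2-SVP//B3LYP-D3(BJ)/def2-SVP in the gas phase and the energies are given in electronic energy, unless something else is named; a barrier is counted from the minimum at the reactant end of the path. By bond order is meant the Wiberg bond order in the IAO basis, by charge the IAO charge, at B3LYP-D3(BJ)/def2-SVP.

For the loss of carbon monoxide the calculation gives a barrier in electronic energy above the minimum at the reactant end of the path at PBE0-D3(BJ)/def2-SVP//B3LYP-D3(BJ)/def2-SVP in the gas phase that comes to 34.0 kcal/mol. The blind forecast of 33.0 kcal/mol for the barrier in electronic energy above the minimum at the reactant end of the path at PBE0-D3(BJ)/def2-SVP//B3LYP-D3(BJ)/def2-SVP in the gas phase was 1.0 kcal/mol too low, which counts as a hit. For the step as a whole the computed figure is a reaction energy in electronic energy between the minima at the two ends of the path at PBE0-D3(BJ)/def2-SVP//B3LYP-D3(BJ)/def2-SVP in the gas phase that comes to 25.9 kcal/mol.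

The geometry comes next. On the oxygen side of C6 the ring goes from an O4-C6 distance of 1.39 Å at the reactant end of the path to an O4-C6 distance of 2.06 Å at the transition state. The forecast of 1.75 Å for O4-C6 was 0.31 Å too short. On the carbon side the ring goes from a C6-C8 distance of 1.56 Å at the reactant end of the path to a C6-C8 distance of 2.08 Å at the transition state. The forecast of 2.10 Å for C6-C8 was 0.02 Å too long, which counts as a hit.

How much of each bond remains is a question for the bond orders. The bond order of O4-C6 at the transition state, 0.26, is smaller than that of C6-C8, 0.36. Around the rest of the ring stand a bond order of 1.55 for O4-C9 at the transition state, a bond order of 1.44 for C8-C2 and a bond order of 1.21 for C2-C9. The two carbonyl groups stand at a bond order of 2.38 for C6-O1 and a bond order of 1.95 for C8-O7.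

Charges come next. On the ring oxygen the charge goes from -0.31 e on O4 at the reactant end of the path to -0.41 e on O4 at the transition state. On the departing carbon it goes from 0.47 e on C6 at the reactant end of the path to 0.27 e on C6 at the transition state. On its ring neighbour it goes from 0.29 e on C8 at the reactant end of the path to 0.42 e on C8 at the transition state.

The shape of the path comes last. The path runs in one stage. O4-C6 stands at 75% of its change in bond order at the transition state, and C6-C8 stands at 59% of its change in bond order. At the transition state, C6-C8 is less advanced than O4-C6. The forecaster's expectation that C6-C8 would be the further broken of the two does not hold. The two breaking bonds have made 67% of their change in bond order on average at the transition state, with a synchronicity of 0.88 at the transition state. The blind forecast that the transition state would be central does not hold: this is a late transition state. With the geometries unchanged, a better level, ωB97M-V/def2-TZVP, gives this step a barrier of 27.4 kcal/mol and a reaction energy of +11.3 kcal/mol.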